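How high is the barrier for each way this methoxy-substituted furan can add to this aldehyde?

Start with the drawings and leave the energies aside for a moment. The furan is `CO[c:5]1[cH:3][cH:7]o[cH:6]1`. The methoxy group stands on C5, and C5 is bonded to C3 and C6. C6 is a ring carbon bonded to the ring oxygen, and so is C7, which also carries C3. The aldehyde is `CN(C)C(=O)C[CH:2]=[O:4]`. Its C2 bears a hydrogen, the doubly bonded O4 and a methylene group attached to the dimethylamide group.

C6 and C7 on one side meet C2 and O4 on the other, and there are two ways to pair them. The meta pairing is drawn for the endo meta path as `CO[c:5]1[cH:3][cH:7]o[cH:6]1.CN(C)C(=O)C[CH:2]=[O:4]>>CO[C:5]1=[CH:3][C@@H:7]2O[C@H:6]1[C@H:2](CC(=O)N(C)C)[O:4]2`. Here C6-C2 forms and C7-O4 forms. The para pairing is drawn for the endo para path as `CO[c:5]1[cH:3][cH:7]o[cH:6]1.CN(C)C(=O)C[CH:2]=[O:4]>>CO[C:5]1=[CH:3][C@@H:7]2O[C@H:6]1[O:4][C@@H:2]2CC(=O)N(C)C`. Here C7-C2 forms and C6-O4 forms. In all of these paths C5-C3 rises to a double bond and C2-O4 drops to a single bond. Each pairing also comes in an endo and an exo version with the same bonds, which gives four named paths.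

From these structures the forecaster reasoned that the methoxy group on C5 would push electron density onto the neighbouring C6. It reasoned that C6 would then be the more nucleophilic end of the diene. The forecaster thought that C2 would be the electrophilic end of the aldehyde. It expected that pairing C6 with C2 would be the best match, so both meta paths should lie below both para paths. The forecaster judged that the methylene-amide arm would offer little orbital overlap to the diene. It expected that each exo path would lie slightly below its endo partner.

Unless the sentence names something else, read every energy as electronic energy at ωB97M-V/def2-TZVP on geometries from B3LYP-D3(BJ)/def2-SVP in the gas phase and every barrier as measured from the separated molecules. On the four barriers, the blind forecast that the barriers would rise in the order the exo meta path, the endo meta path, the exo para path and the endo para path holds as far as the calculation tells them apart: in rising order of the barrier in electronic energy above the separated molecules at ωB97M-V/def2-TZVP//B3LYP-D3(BJ)/def2-SVP in the gas phase: the exo meta path, 16.2 kcal/mol, and the endo meta path, 17.2 kcal/mol, about the same; the exo para path, 22.6 kcal/mol, and the endo para path, 23.6 kcal/mol, about the same.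

Now follow each path to its transition state. By bond order is meant the Wiberg bond order in the IAO basis, at B3LYP-D3(BJ)/def2-SVP. The endo meta path has 1.84 Å for C6-C2 and 2.05 Å for C7-O4 at the transition state of the endo meta path. There C6-C2 has covered 65% of the way to its product bond order, and C7-O4 has covered 38% of the way to its product bond order. The exo meta path makes those bonds too and comes to 1.80 Å for C6-C2 and 2.09 Å for C7-O4 at the transition state of the exo meta path. Here C6-C2 has covered 69% of the way to its product bond order, and C7-O4 has covered 37% of the way to its product bond order. Turning to the para pairing, the endo para path shows 1.84 Å for C7-C2 and 2.05 Å for C6-O4 at the transition state of the endo para path. Its progress reads the same way round: C7-C2 has covered 65% of the way to its product bond order, and C6-O4 has covered 38% of the way to its product bond order. The exo para path shows 1.83 Å for C7-C2 and 2.06 Å for C6-O4 at the transition state of the exo para path. For this one, C7-C2 has covered 66% of the way to its product bond order, and C6-O4 has covered 38% of the way to its product bond order.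

Now set the paths beside each other, beginning with the two meta paths: the barrier in electronic energy above the separated molecules at ωB97M-V/def2-TZVP//B3LYP-D3(BJ)/def2-SVP in the gas phase of the exo meta path and that of the endo meta path lie 1.0 kcal/mol apart, which counts as about the same. The exo meta path and the endo meta path lie too close to name a winner. Across the pairings, the barrier in electronic energy above the separated molecules at ωB97M-V/def2-TZVP//B3LYP-D3(BJ)/def2-SVP in the gas phase of the exo meta path lies 6.4 kcal/mol below that of the exo para path. The barrier in electronic energy above the separated molecules at ωB97M-V/def2-TZVP//B3LYP-D3(BJ)/def2-SVP in the gas phase of the exo meta path lies 7.4 kcal/mol below that of the endo para path.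

How do the two forming bonds compare inside each transition state? C6-C2 is further along than C7-O4 at the transition state of the endo meta path, and at the transition state of the exo meta path, C7-O4 is less advanced than C6-C2. For the para pairing, at the transition state of the endo para path, C6-O4 is less advanced than C7-C2, and C7-C2 is further along than C6-O4 at the transition state of the exo para path. The transition state is central in all four paths.

That leaves the products. In rising order of the reaction energy in electronic energy between the separate, relaxed molecules of the two sides at ωB97M-V/def2-TZVP//B3LYP-D3(BJ)/def2-SVP in the gas phase: the endo para path, -5.8 kcal/mol, and the exo para path, -5.8 kcal/mol, and the endo meta path, -5.3 kcal/mol, and the exo meta path, -5.3 kcal/mol, about the same.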